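The bonds that have to be made and broken are read by atom label from the reaction `F[C:1](=[CH2:7])[CH:8]=[O:6].C1CO[CH:9]=[CH:5]C1>>F[C:1]1=[CH:8][O:6][C@@H:9]2OCCC[C@@H:5]2[CH2:7]1`. The step drawn here, read from left to right, is a hetero-Diels-Alder reaction of a heterodiene with an alkene. The heterodiene is `[CH2:7]=[C:1](F)[CH:8]=[O:6]`, an unsaturated aldehyde whose four-atom chain runs from the methylene end C7 through C1 and C8 to the carbonyl oxygen O6. C7 bears two hydrogens, C1 bears the fluorine atom, and C8 bears one hydrogen. The alkene is `[CH:5]1=[CH:9]OCCC1`, a six-membered ring of one oxygen and five carbons, with three methylene groups among those carbons. Its double bond joins C5 and C9. C9 is bonded to the ring oxygen and one hydrogen, and C5 is bonded to a ring methylene group and one hydrogen. Two bonds form between the partners: C7-C5 joins the methylene end of the heterodiene to C5, and O6-C9 joins the carbonyl oxygen to C9. No bond breaks. Within the heterodiene, C7-C1 drops to a single bond, C8-O6 drops to a single bond, and C1-C8 rises to a double bond. Within the alkene, C5-C9 drops to a single bond. At the saddle point the reacting atoms form a ring of six atoms, and the transition state is exo. The product `F[C:1]1=[CH:8][O:6][C@@H:9]2OCCC[C@@H:5]2[CH2:7]1` holds a new six-membered ring, fused to the ring of the alkene along C5-C9. In it, C9 bears two oxygens, C5 bears C7, and the fluorine atom sits on the new double bond at C1. C5 and C9 are stereocentres as drawn.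

The geometries come from B3LYP-D3(BJ)/def2-SVP; the barriers, electronic energies in the gas phase, count from the separated molecules. The barrier of this step: 18.2 kcal/mol at B3LYP-D3(BJ)/def2-SVP; 25.4 kcal/mol at ωB97M-V/def2-TZVP; the move, +7.2 kcal/mol. In its class, 153 steps computed alike, the same change comes to +7.1 kcal/mol in the median and to between +6.2 kcal/mol and +8.0 kcal/mol in eight of ten: this step lies inside that span. In eight of ten or more of these steps the class's median, added to the barrier at B3LYP-D3(BJ)/def2-SVP, gave the barrier at ωB97M-V/def2-TZVP to within 0.9 kcal/mol: on a next step of the class computed alike allow for that much. This step's own sum, 25.3 kcal/mol, misses its barrier at ωB97M-V/def2-TZVP by 0.1 kcal/mol: within the allowance.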